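Bonds to make and break, read off `CO[B:6](OC)[CH2:4][CH:8]=[CH2:1].FC(F)[CH:3]=[O:2]>>CO[B:6](OC)[O:2][C@H:3](C(F)F)[CH2:1][CH:8]=[CH2:4]`: C1-C3 forms, B6-O2 forms, C4-B6 breaks. So two bonds form and one breaks, all in the same step. Note to self: the new carbon-carbon bond goes to C1, the terminal alkene carbon, and never to C4, the carbon that holds the boron. That is the thing to keep straight in this reaction, because the allyl unit comes out transposed.

Left side, atom by atom. B6 carries two methoxy groups and C4. C4 is joined to C8, and C8 is double-bonded to C1. In the aldehyde, C3 is double-bonded to O2 and also carries a hydrogen and a difluoromethyl group. No formal charge stands anywhere on either side.

Now the order changes that come with those three bonds. C1-C8 drops to a single bond. C8-C4 rises to a double bond, so C4 ends as the methylene end of the new alkene. O2-C3 drops to a single bond.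

Right side, same bookkeeping. B6 now carries three oxygens, the two methoxy groups and O2, and no carbon at all. C3 carries O2, C1, a hydrogen and the difluoromethyl group: four different groups, and the product is drawn with a defined stereocentre there. Nothing leaves: the product holds every atom of both partners.

Every change lies on one closed path, which is worth tracing by hand: B6 to O2, O2 to C3, C3 to C1, C1 to C8, C8 to C4, and C4 back to B6. At the saddle point these reacting atoms form a ring of six atoms, in a boat.

Energies are electronic, at B3LYP-D3(BJ)/def2-SVP; the barrier is counted from the complex of the two partners; each number in a solvent rests on single points at the gas-phase geometries and is set against the gas phase; 0.5 kcal/mol or less counts as about the same. The calculation gives this step a barrier of 10.1 kcal/mol in the gas phase. For acetonitrile, the conductor-like model leaves the barrier unchanged to the tenth of a kcal/mol; SMD raises it by 0.3 kcal/mol: both count as about the same as in the gas phase. For toluene, the conductor-like model raises the barrier by 0.1 kcal/mol; SMD raises it by 0.4 kcal/mol: both count as about the same as in the gas phase. Between the two solvents in the conductor-like model the barrier differs by 0.1 kcal/mol, which counts as about the same. Charges are IAO charges. The labelled atoms as drawn are the boron B6, the aldehyde atoms O2 and C3, and the allyl carbons C1, C8 and C4, and at them C1-C3 and B6-O2 form, C4-B6 breaks, C1-C8 and O2-C3 drop to single bonds, and C8-C4 rises to a double bond. At the transition state the labelled atoms bear 0.18 e less charge, signs aside, than at the reactant end of the path. In every 100 steps computed alike whose labelled atoms bear over 0.10 e less charge, signs aside, at the transition state, acetonitrile in the conductor-like model lowers the barrier in 31, raises it in 33 and leaves it about the same in 36: this step belongs to the 36 with about the same barrier; in SMD acetonitrile leaves this step's barrier about the same.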